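Notes to self, one step to keep: `C[CH:2](C)[NH:8][CH:1]=[O:9]>>[H]/[N:8]=[CH:1]/[O:9][CH:2](C)C`. Read off the left side: an isopropyl group sits on N8, and right next to N8 stands C1, which carries a lone hydrogen and the oxygen O9.

A carbon-oxygen bond forms, a carbon-nitrogen bond breaks, a carbon-nitrogen single bond becomes a double bond and a carbon-oxygen double bond becomes a single bond: this pattern the step shares with the other members of its class, steps that start from one molecule, all from two public data sets, all recomputed at one level. The sorting looks at the changing bonds and at which of them share an atom, at nothing beyond in the molecule; the members hold up to 10 non-hydrogen atoms.

The molecule on the left is a formamide, an open chain with no ring as drawn and no formal charge. C2 is the central carbon of the isopropyl group: it holds two methyl groups, one hydrogen and N8 as its fourth neighbour. N8 holds a hydrogen of its own and links C2 to C1. C1 has a double bond to O9, and O9 has no other neighbour. Along the chain, C2 and O9 stand three bonds apart as drawn. One molecule goes in, one comes out, and the two are isomers. The isopropyl group changes partner, N8 for O9: C2-N8 breaks and C2-O9 forms in the same step. C1-O9 drops to a single bond, and N8-C1 rises to a double bond. At the saddle point C2, N8, C1 and O9 form a ring of four atoms. The product is an imidate: what is new is the isopropyl group on O9, which now bears two single bonds, and N8 now bears one hydrogen and a double bond to C1.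

In this class one molecule passes through the saddle point; its barriers here are measured from the minimum at the reactant end of the path, at B3LYP-D3(BJ)/def2-SVP, on that level's own geometries and harmonic frequencies, the gas ideal at 1 atm, 298.15 K. To reach a free energy of activation the electronic barrier is corrected for zero-point energy, for thermal enthalpy and, through minus the temperature times its change, for entropy. -2.2 kcal/mol: that is the correction of this step, whose barrier is 69.2 kcal/mol in electronic energy and 67.0 kcal/mol in free energy. 111 steps of the class are counted: their median correction is -2.3 kcal/mol, and four of five run from -3.1 kcal/mol to -1.1 kcal/mol; this step's correction lies inside that range. An estimate for a further step of the class: its electronic barrier with 2.3 kcal/mol taken off, give or take 1.2 kcal/mol; at least four counted steps in five bear that out. Here: 66.9 kcal/mol with the median correction, 67.0 kcal/mol by the calculation: 0.1 kcal/mol apart, inside the margin.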